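Two bonds have to be made in `Br[C:6]#[N+:7][O-:1].C[C:5](C(F)(F)F)=[CH2:9]>>C[C@@:5]1(C(F)(F)F)[C:6](Br)=[N:7][O:1][CH2:9]1`: C6-C5 and O1-C9. No bond is drawn as breaking. C5-C9 drops to a single bond, and C6-N7, drawn triple on the left, is drawn double on the right. On the left, the linear chain of C6, N7 and O1 has bromine on C6, the positive formal charge on N7 and the negative one on O1. In the other molecule, C5 carries a methyl group and a trifluoromethyl group, and C9 is the methylene end of the double bond. Each end of one molecule meets an end of the other: C6 is joined to C5 and O1 to C9, so a five-membered ring closes, made of C5, C6, N7, O1 and C9. Bromine stays on C6, and both groups stay on C5. As drawn, from left to right, this step is a 1,3-dipolar cycloaddition of a nitrile oxide to an alkene.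

At the saddle point the five reacting atoms form a ring. The saddle point and the minima on both sides were optimised at B3LYP-D3(BJ)/def2-SVP in the gas phase, and each other level here is a single point on those geometries. How high is the barrier at the level of the geometry? What do the other levels give for this saddle point, and how far do their values lie from the first? What reaction energy does each level assign to the step?

Unless the sentence names something else, read every energy as electronic energy at B3LYP-D3(BJ)/def2-SVP in the gas phase and every barrier as measured from the separated molecules. The geometry's own level gives the step a 7.0 kcal/mol barrier in electronic energy above the separated molecules at B3LYP-D3(BJ)/def2-SVP in the gas phase. A change of basis set brings a 10.0 kcal/mol barrier in electronic energy above the separated molecules at B3LYP-D3(BJ)/def2-TZVP//B3LYP-D3(BJ)/def2-SVP in the gas phase. The remaining level brings a 7.8 kcal/mol barrier in electronic energy above the separated molecules at PBE0-D3(BJ)/def2-SVP//B3LYP-D3(BJ)/def2-SVP in the gas phase.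

Now the whole step, from the left side to the right. The geometry's own level yields a reaction energy of -48.0 kcal/mol in electronic energy between the separate, relaxed molecules of the two sides at B3LYP-D3(BJ)/def2-SVP in the gas phase. The change of basis set brings a reaction energy of -43.4 kcal/mol in electronic energy between the separate, relaxed molecules of the two sides at B3LYP-D3(BJ)/def2-TZVP//B3LYP-D3(BJ)/def2-SVP in the gas phase. The remaining level brings a reaction energy of -54.3 kcal/mol in electronic energy between the separate, relaxed molecules of the two sides at PBE0-D3(BJ)/def2-SVP//B3LYP-D3(BJ)/def2-SVP in the gas phase.

The shifts of the barrier against the geometry's own level come next, in the same order. For the change of basis set, in electronic energy in the gas phase, the change from B3LYP-D3(BJ)/def2-SVP to B3LYP-D3(BJ)/def2-TZVP//B3LYP-D3(BJ)/def2-SVP raises the barrier, counted from the separated molecules, by 3.0 kcal/mol. For the remaining level, in electronic energy in the gas phase, the change from B3LYP-D3(BJ)/def2-SVP to PBE0-D3(BJ)/def2-SVP//B3LYP-D3(BJ)/def2-SVP moves the barrier, counted from the separated molecules, by 0.8 kcal/mol: the two values count as about the same. Outside that comparison, ωB97M-V/def2-TZVP, which benchmarks usually find more accurate, gives this step a reaction energy of -54.5 kcal/mol on the same geometries.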